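`O=[C:7]=[CH:6]Br.COC(=O)[CH:8]=[O:1]`

Two bonds form in this step, C6-C8 and C7-O1, while C6-C7 drops to a single bond and C8-O1 drops to a single bond. The ketene `O=[C:7]=[CH:6]Br` supplies C6 and C7, and an aldehyde supplies C8 and O1. In the drawn products, such as `COC(=O)[C@H:8]1[O:1][C:7](=O)[C@H:6]1Br`, these four atoms make up a four-membered ring. C6 still carries its bromine and its hydrogen, C7 still carries its own oxygen as a carbonyl group, and C8 still carries its hydrogen and one further group.

That further group is the one thing that differs between the two reactions. The aldehyde `COC(=O)[CH:8]=[O:1]` has a methoxycarbonyl group on C8, attached through its carbonyl carbon, and the aldehyde `C[CH:8]=[O:1]` has a methyl group in that position. The change therefore sits directly on a reacting atom, one that gains a bond to C6 and whose bond to O1 changes order. Three questions are open. How high is the barrier with each group? How do the bonds and charges compare at each transition state? Where does each reaction end?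

What follows is electronic energy at ωB97M-V/def2-TZVP on geometries from B3LYP-D3(BJ)/def2-SVP in the gas phase wherever nothing else is named, with each barrier counted from the separated molecules. For the barrier, the calculation finds that from the methyl member to the methoxycarbonyl member the barrier in electronic energy above the separated molecules at ωB97M-V/def2-TZVP//B3LYP-D3(BJ)/def2-SVP in the gas phase goes down by 1.7 kcal/mol, from 19.6 kcal/mol to 17.9 kcal/mol.

Attention now turns to the transition states. Bond orders are Wiberg bond orders in the IAO basis and charges are IAO charges, at B3LYP-D3(BJ)/def2-SVP. On the position of the saddle point along the path, the transition state is early in both members. The group stands on C8, and the bond to ask about next is C6-C8, the new bond at that atom. The partner to set beside it is C7-O1, the other new bond. How do these two stand in the ester case? At the transition state of the methoxycarbonyl member, C7-O1 and C6-C8 are about equally far along. How evenly do the bonds change in each member? The synchronicity at the transition state of the methoxycarbonyl member, 0.93, is larger than that at the transition state of the methyl member, 0.84.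

The atom carrying the group comes next. What charge does C8 hold in each structure? The charge on C8 at the transition state of the methyl member, 0.25 e, is more positive than that at the transition state of the methoxycarbonyl member, 0.19 e. For the remaining measures at the saddle point, the two members are about the same in the mean share of their change in bond order that the two forming bonds have made, the charge on C6, the charge on C7 and the charge on O1, all at the transition state.

What remains is the far end of the step, the ring itself. How do the two reaction energies compare? The reaction energy in electronic energy between the separate, relaxed molecules of the two sides at ωB97M-V/def2-TZVP//B3LYP-D3(BJ)/def2-SVP in the gas phase for the methoxycarbonyl member, -38.9 kcal/mol, is lower than that for the methyl member, -36.5 kcal/mol.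

One more pair of barriers can be set beside the first. The barrier in electronic energy above the separated molecules at B3LYP-D3(BJ)/def2-SVP in the gas phase for the methoxycarbonyl member, 12.6 kcal/mol, is lower than that for the methyl member, 15.7 kcal/mol.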